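`C[C:6](=[CH2:3])[CH:5]=[O:2].C1C[CH:7]=[CH:9]1>>C[C:6]1=[CH:5][O:2][C@@H:7]2CC[C@@H:9]2[CH2:3]1`

`C[C:6](=[CH2:3])[C:5](C)=[O:2].C1C[CH:7]=[CH:9]1>>C[C:6]1=[C:5](C)[O:2][C@@H:7]2CC[C@@H:9]2[CH2:3]1`

The two reactions shown share their class: either one, taken from left to right as drawn, is a hetero-Diels-Alder reaction of a heterodiene with an alkene.

The formyl member and the acetyl member share the left-hand molecule cyclobutene, with its double bond C9-C7. They also share, in the other left-hand molecule, the chain O2, C5, C6, C3, in which O2 is double-bonded to C5, C3 is double-bonded to C6, and C6 also bears a methyl group. On the right-hand side of each reaction stands a single molecule: a six-membered ring of O2, C5, C6, C3, C9 and C7, fused to the four-membered ring through C9 and C7. Two bonds are new on that side: C3-C9 forms and O2-C7 forms. The double bonds of the left-hand side are gone: C9-C7 drops to a single bond, C3-C6 drops to a single bond and C5-O2 drops to a single bond. C6-C5 rises to a double bond. The one group changed is the group on C6 on the left-hand side: a formyl group in the formyl member, an acetyl group in the acetyl member. The two differ at C5, which bears a hydrogen in the formyl member and a methyl group in the acetyl member. C5 is an atom whose bonds change, and on the right-hand side that hydrogen or methyl group stands on C5 in the ring, at the double bond C6-C5.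

What is compared throughout is the electronic reaction energy in the gas phase; which member has the lower, that is the more negative, reaction energy is said only for differences above 1.0 kcal/mol; one definition serves both members: right-hand side less left-hand side, taken between the separate, relaxed molecules of the two sides; reactants and products keep the structures optimised at B3LYP-D3(BJ)/def2-SVP, at whichever level their energy is computed.

The formyl member's reaction energy at M06-2X/def2-TZVP amounts to -34.4 kcal/mol, the acetyl member's to -31.9 kcal/mol; the formyl member's reaction energy is the lower of the two, by 2.5 kcal/mol.

At ωB97M-V/def2-TZVP the reaction energy of the formyl member is -33.9 kcal/mol and that of the acetyl member -31.7 kcal/mol; the two differ by 2.2 kcal/mol, with the formyl member the lower.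

On paper, the acetyl member's reaction forwards and the formyl member's backwards add up to an exchange, whose energy is the acetyl member's reaction energy less the formyl member's.

From M06-2X/def2-TZVP to ωB97M-V/def2-TZVP, +0.5 kcal/mol is the shift of the formyl member's reaction energy and +0.2 kcal/mol that of the acetyl member's: the difference goes from +2.5 kcal/mol to +2.2 kcal/mol, a change of 0.3 kcal/mol.

The count for this class covers 112 pairs built from 141 reactions: a pair's difference changes by a median of 0.3 kcal/mol, against 0.5 kcal/mol for a reaction energy alone, both as sizes; in eight pairs out of ten the change is 0.5 kcal/mol or less; 85 pairs can be ranked at M06-2X/def2-TZVP, and at ωB97M-V/def2-TZVP the ranking is unchanged in 80, reversed in none and lost, as too close, in 5; this pair is part of that count.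

Given a further pair from this class, the difference at ωB97M-V/def2-TZVP can be put equal to the one at M06-2X/def2-TZVP, a rule that is off by 0.5 kcal/mol or less eight times out of ten; in 80 of the 85 ranked pairs the lower member stays the same; single reaction energies are shifted more, but less than twice as much: 0.5 kcal/mol against 0.3 kcal/mol in the median; the counts compare one setting with the other and give no verdict on either level.

For this pair the rule is off by 0.3 kcal/mol, a miss within the 0.5 kcal/mol that covers eight pairs in ten; the ranking is the same both times: the formyl member lies lower at M06-2X/def2-TZVP and at ωB97M-V/def2-TZVP.

How often such an estimate holds was counted on some computed cases of the class; for further cases it may hold less often.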